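Notes for later, from the drawing alone. On the left, `C[Si:6](C)(C)[N:9]1CC[C@H](C=O)[C:3]1=[O:4]`, a trimethylsilyl group sits on the ring nitrogen N9 through Si6, and C3, the neighbour of N9, is a carbonyl carbon with O4 as its oxygen. On the right stands `C[Si:6](C)(C)[O:4][C:3]1=[N:9]CC[C@@H]1C=O`, with the silyl group on O4. The step drawn here, read from left to right, is a 1,3-shift of a silyl group from nitrogen to oxygen.

The left-hand molecule is a lactam. Its ring has five atoms, and one ring carbon bears a formyl group. The right-hand molecule is a cyclic imidate with an oxygen-bound silyl group. The two are isomers, and neither carries a formal charge. Si6-O4 is the new bond, and Si6-N9 is lost. N9-C3 rises to a double bond, and C3-O4 drops to a single bond. At Si6 stand three methyl groups. N9 has three neighbours on the left, Si6, C3 and a methylene carbon, and two on the right, C3 and that methylene carbon. O4 has C3 alone as its partner on the left, and C3 and Si6 on the right. The third neighbour of C3 on both sides is the ring carbon that bears the formyl group and one hydrogen.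

Only the level of the energy changes: the geometries are those of B3LYP-D3(BJ)/def2-SVP; each reaction energy is taken between the reactant and the product, each at its lowest located minimum; the energies are electronic, in the gas phase. This step's reaction energy is 5.5 kcal/mol at B3LYP/def2-SVP and 7.8 kcal/mol at B3LYP-D3(BJ)/def2-SVP; that is a shift of +2.3 kcal/mol. For this class (198 counted steps), the shift has a median of +1.9 kcal/mol, eight of ten from +1.0 kcal/mol to +3.6 kcal/mol; this step is among those counted and lies inside that span. On a further step of the class, its reaction energy at B3LYP/def2-SVP plus 1.9 kcal/mol stands for the one at B3LYP-D3(BJ)/def2-SVP, allowing 1.7 kcal/mol, as far as that span reaches from the median; such a margin covers the move from one level to the other and says nothing of the error left at the second. This step by the rule: 5.5 kcal/mol plus 1.9 kcal/mol comes to 7.4 kcal/mol, against 7.8 kcal/mol at B3LYP-D3(BJ)/def2-SVP, 0.4 kcal/mol away, inside the margin.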